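I take two drawings, `[H]/N=[C:8]1/CCC[CH2:6][O:9]1>>[H]/N=[CH:8]/CCC[CH:6]=[O:9]` as the first reaction and `C=[CH:2][CH:4](N)[C:11](N)=[O:10]>>C=[CH:2][O:10]/[C:11](N)=[CH:4]/N` as the second reaction.

I start with the named atoms of the first reaction. C8 is a ring carbon. It carries a double bond to a nitrogen outside the ring, and that nitrogen bears one hydrogen. C8 also holds a single link to O9 and a single link to a ring methylene. On the left side it has no hydrogen of its own. O9 is the ring oxygen, with C8 on one side and C6 on the other. C6 is a ring methylene carbon. It bears two hydrogens, and H6 is one of them. Its remaining neighbours are O9 and another ring methylene.

Now the named atoms of the second reaction. C2 is the inner carbon of a vinyl group. Its double bond runs to an unlabelled terminal methylene. C4 is a saturated carbon. It carries C2, an amino group, one hydrogen and C11. C11 is the carbon of a primary amide. It bears a second amino group and a double bond to O10. O10 is the carbonyl oxygen. On the left side O10 has no link to C2.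

Back to the first molecule as a whole. I walk round the ring: C8, O9, C6, then three methylene groups back to C8. That makes six ring atoms, five carbons and one oxygen. The three unlabelled methylene groups stay untouched from left to right. The nitrogen and its hydrogen stay untouched too.

What changes? H6 leaves C6 and lands on C8. C6-H6 breaks. C8-H6 forms. C8-O9 breaks, and the ring opens there. C6-O9 rises to a double bond. The reacting atoms C6, H6, C8 and O9 form a ring of four atoms at the transition state. My count for this reaction: one bond forms, two break, and one rises to a double bond.

I check the atoms on the right side. C8 now has its double bond to nitrogen, the former H6 and the methylene chain. C6 now has one hydrogen, a double bond to O9 and the methylene chain. O9 has a single partner, C6. Every atom keeps a proper count of bonds.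

What stands at the end? An open chain. One end is an imine, with C8 bearing the former H6. The other end is an aldehyde, with C6 as its carbonyl carbon. Three methylene groups link the two ends. The ring has gone, and a carbonyl group stands where the ring oxygen was.

Now the second molecule as a whole. It has no ring on either side of the drawing. Its chain runs from the terminal methylene through C2 and C4 to the amide carbon C11. The two amino groups stay on their carbons from left to right, one on C4 and one on C11. The vinyl double bond stays as well.

What changes here? The vinyl group leaves C4 and lands on O10. C4-C2 breaks. C2-O10 forms. C4-C11 rises to a double bond. C11-O10 drops to a single bond. The reacting atoms C2, C4, C11 and O10 form a ring of four atoms at the transition state. My count for this reaction: one bond forms, one breaks, one rises to a double bond, and one drops to a single bond.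

Again I check the right side. C2 has its vinyl double bond, its hydrogen and O10. C4 has its amino group, its hydrogen and a double bond to C11. C11 has its amino group, O10 and that same double bond. O10 has two single partners, C2 and C11.

What stands at the end? An ether oxygen joins the vinyl group to a new carbon-carbon double bond, and each carbon of that double bond bears an amino group. The amide carbonyl has gone. Every hydrogen of the molecule sits on the atom that held it at the start.

I put the two drawings next to each other. Each molecule has seven heavy atoms. The first reaction's molecule has five carbons, one nitrogen and one oxygen. The second reaction's molecule has four carbons, two nitrogens and one oxygen. Each reaction carries a group across a transition state with a ring of four reacting atoms: a single hydrogen in the first reaction, a vinyl group in the second. The first reaction makes a carbonyl group and opens a ring. The second reaction removes a carbonyl group and leaves an open chain open.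

Read from the two drawings, one or more of the bonds that form or break in the first reaction end at a hydrogen atom, in the second reaction none does; both start from one molecule and end as one; the two are paired because their electronic barriers lie within 5.0 kcal/mol, their heavy atoms within three, they share no molecule and are not of one class. Each barrier is counted from the minimum at the reactant end of the path; all stand at ωB97M-V/def2-TZVP on geometries from B3LYP-D3(BJ)/def2-SVP in the gas phase. Temperature 298.15 K; zero-point and thermal terms from a frequency calculation at B3LYP-D3(BJ)/def2-SVP.

The first reaction's barrier in kcal/mol: electronic energy 84.7; with zero-point energy 79.3; enthalpy 79.5; free energy (harmonic, 1 atm) 79.4; free energy (low modes after Grimme, 1 M) 79.3.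

For the second reaction, in kcal/mol: 85.9 in electronic energy, 82.7 with zero-point energy, 82.8 as an enthalpy, 83.0 as a free energy (harmonic, 1 atm), 82.8 as a free energy (low modes after Grimme, 1 M).

I look again at the left side of each drawing, and one molecule stands there. A move of the standard state from 1 atm to 1 M changes neither free-energy barrier: one species goes in and one saddle point comes out in each reaction. Apart from the standard state, the last step moves the first reaction's barrier by -0.1 and the second's by -0.2 kcal/mol: the low modes' treatment after Grimme.

The second reaction's barrier is the higher in both: by 1.2 kcal/mol in electronic energy and by 3.5 kcal/mol in free energy (low modes after Grimme, 1 M), a gap wider by 2.3 kcal/mol. Step by step, the first reaction's barrier less the second's changes by -2.2 with zero-point energy, by +0.1 on the way to enthalpy, by -0.3 on the way to free energy and by +0.1 kcal/mol in the last step: together -2.3 kcal/mol, from -1.2 kcal/mol in electronic energy to -3.5 kcal/mol in free energy (low modes after Grimme, 1 M); a plus raises the first reaction's barrier against the second's. The largest of the four parts is that of zero-point energy; among pairs of this kind (a hydrogen at the changing bonds in one reaction alone; both from one molecule to one) drawn as this one is, computed alike, in which one step leads at all, it is that step in 74 of every 100. Zero-point energy shifts the first reaction's barrier by -5.4 and the second reaction's by -3.2 kcal/mol; 2.2 kcal/mol lies between the two steps, and the lower one is the first reaction's.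

In the six-membered ring as drawn, C6-H6 stands on the carbon bonded to O9. The first reaction has nine modes above 2,500 cm-1 in the reactant and eight at the saddle point; the second has eight and eight; in both the first count equals the number of bonds to hydrogen atoms; in the first reaction one bond to hydrogen breaks, C6-H6, and one such mode is missing at the saddle point; in the second reaction none breaks and none is missing.

Over the bonds to hydrogen and everything else in the two molecules, the first reaction's zero-point step has -4.2 from the modes above 2,500 cm-1 and -1.2 kcal/mol from all other modes together, the second's 0.0 and -3.2 kcal/mol: the part of the modes above 2,500 cm-1 is the lower in the first reaction, by 4.2 kcal/mol.

For my pair, with a hydrogen moving in one reaction and a vinyl group moving in the other, the zero-point step is the lower where a hydrogen is among the atoms whose bonds form or break, as in 79 of 100 pairs of this kind; here every pair of the kind is counted, whichever step leads, and only the two zero-point steps are compared. The modes above 2,500 cm-1 are the stretches of the bonds to hydrogen; in the first reaction the hydrogen whose bond breaks has no such stretch at the saddle point, and that stretch's zero-point energy comes off the barrier; all other modes together take back 2.0 kcal/mol of the 4.2 kcal/mol that the modes above 2,500 cm-1 put between the two zero-point steps.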